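`C[Se@@:8](=[O:4])[CH2:5][CH2:2]c1cccc(Cl)c1`

H2-O4 has to form, while H2-C2 and C5-Se8 have to break, in this step: `C[Se@@:8](=[O:4])[CH2:5][CH2:2]c1cccc(Cl)c1>>C[Se:8][OH:4].Clc1cccc([CH:2]=[CH2:5])c1`. The step drawn here, read from left to right, is a selenoxide syn elimination.

The starting material is a single molecule, `C[Se@@:8](=[O:4])[CH2:5][CH2:2]c1cccc(Cl)c1`. Its selenium atom, Se8, carries three groups as drawn: a methyl group, the oxygen O4 on a double bond, and the methylene carbon C5. The drawing also gives Se8 a defined configuration. C5 is bonded to C2, a second methylene carbon, and these two carbons make up the chain between selenium and the benzene ring. C2 is the carbon bonded directly to that ring. The ring has six carbons and holds one chlorine, meta to the chain. H2 is one of the two hydrogens on C2. The oxygen that receives it is the one already bonded to selenium, and the hydrogen comes from the carbon one bond away from C5, the carbon attached to selenium.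

Reading across the arrow, H2 passes from C2 to O4: H2-C2 breaks and H2-O4 forms. C5-Se8 breaks in the same step, and C2-C5 rises to a double bond. The methyl group, the ring and the chlorine carry no labels, and all three appear on the right of the arrow as they stand on the left.

Two molecules stand on the right. One is `[CH2:5]=[CH:2]c1cccc(Cl)c1`, the ring with a new vinyl group: C2 now bears the ring and one hydrogen, and C5 is a terminal methylene end. The other is `C[Se:8][OH:4]`, in which selenium has two single bonds, to the methyl group and to O4, and O4 bears the former H2.

Both barriers count from the reactant at its lowest located minimum, at B3LYP-D3(BJ)/def2-SVP, with geometries and harmonic frequencies of that level, as an ideal gas at 298.15 K and 1 atm; in this class one molecule passes through the saddle point. Added here are the changes in zero-point energy and thermal enthalpy and the entropy term, which is minus the temperature times the change in entropy. In electronic energy 18.3 kcal/mol, in free energy 14.4 kcal/mol: this reaction's correction comes to -3.9 kcal/mol. One molecule keeps its translation and nearly all its rotation: the entropy term alone comes to -0.1 kcal/mol. 69 reactions counted for the class: a median correction of -3.6 kcal/mol, four in five between -4.3 kcal/mol and -3.0 kcal/mol; here it lies inside that range. Taking 3.6 kcal/mol off the electronic barrier of each of these reactions gave the one in free energy to within 0.7 kcal/mol in at least four cases in five: the margin to keep. Here: 18.3 kcal/mol less 3.6 kcal/mol leaves 14.7 kcal/mol, against 14.4 kcal/mol computed: 0.3 kcal/mol apart, inside the margin.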